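`N#C/[CH:6]=[CH:1]/[CH:9]=[CH2:8].CC(C)[CH:3]=[O:5]>>CC(C)[C@H:3]1[CH2:8][CH:9]=[CH:1][C@@H:6](C#N)[O:5]1`

`N#C/[CH:6]=[CH:1]/[CH:9]=[CH2:8].C1CC1[CH:3]=[O:5]>>N#C[C@@H:6]1[CH:1]=[CH:9][CH2:8][C@H:3](C2CC2)[O:5]1`

Read from left to right, both reactions drawn here are of one class: each is a hetero-Diels-Alder reaction of a diene with a heterodienophile.

The single change between the two structures stands on the aldehyde: the isopropyl member carries an isopropyl group on C3, and the cyclopropyl member carries a cyclopropyl group on that atom. C3 is the carbonyl carbon, double-bonded to O5 and bearing one hydrogen. It gains a bond in the reaction, and the changed group sits directly on this reacting atom. The partner of the aldehyde is the same molecule in both members: an open chain of four carbons, C8, C9, C1 and C6, with double bonds between C8 and C9 and between C1 and C6, a methylene end at C8 and a cyano group on C6. In both members two bonds form, C8-C3 and C6-O5, and no bond breaks. C3-O5 drops to a single bond, C8-C9 drops to a single bond, C1-C6 drops to a single bond, and C9-C1 rises to a double bond. Each product is a ring of six atoms, O5, C3, C8, C9, C1 and C6, with a double bond at C9-C1. O5 links the two ring carbons that bear substituents: C6 holds the cyano group, and C3 holds the isopropyl group in one product and the cyclopropyl group in the other.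

No structure is optimised anew in the solvent model: the geometries are the gas-phase ones; electronic energy and the level B3LYP-D3(BJ)/def2-SVP hold for every barrier here; both members' barriers are counted from the separated molecules; no lower barrier is named where the two lie within 1.0 kcal/mol.

The barriers in the gas phase are 24.2 kcal/mol for the isopropyl member and 27.0 kcal/mol for the cyclopropyl member; between the two lies a gap of 2.8 kcal/mol, the isopropyl member being the lower.

The isopropyl member comes to a barrier of 25.2 kcal/mol in a conductor-like polarizable continuum model of toluene, the cyclopropyl member to one of 27.8 kcal/mol; between the two lies a gap of 2.6 kcal/mol, the isopropyl member being the lower.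

With the change of medium the isopropyl member's barrier moves by +1.0 kcal/mol and the cyclopropyl member's by +0.8 kcal/mol; the cyclopropyl member's barrier less the isopropyl member's makes a gap of +2.8 kcal/mol before the change and of +2.6 kcal/mol after, a move of 0.2 kcal/mol.

Over 507 counted pairs, made of 515 reactions of this class, a barrier's move has a median size of 0.5 kcal/mol, a gap's move one of 0.3 kcal/mol, and eight of ten gaps move by no more than 0.7 kcal/mol; among the 355 pairs with a called gap in the gas phase the order is the same in the conductor-like model of toluene for 337, the other way round for none and too close to call for 18; the count holds this pair too.

For a further pair of this class, take the gap in the gas phase as the estimate of the gap in the conductor-like model of toluene, usually to within 0.7 kcal/mol; the barriers themselves move somewhat further: 0.5 kcal/mol in the median against 0.3 kcal/mol, less than twice as far; how true the continuum model is lies outside these numbers.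

With 0.2 kcal/mol, the move of this pair's gap lies within the 0.7 kcal/mol that eight of ten keep; the isopropyl member has the lower barrier in the gas phase and in the conductor-like model of toluene alike: the order holds.

How often such an estimate holds was counted on some computed cases of the class; for further cases it may hold less often.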